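`[CH2:5]=[S+:8][O-:7].C/[CH:9]=[CH:6]\CO>>C[C@H:9]1[O:7][S:8][CH2:5][C@H:6]1CO`

`[CH2:5]=[S+:8][O-:7].C/[CH:9]=[CH:6]\c1cccc([N+](=O)[O-])c1>>C[C@H:9]1[O:7][S:8][CH2:5][C@H:6]1c1cccc([N+](=O)[O-])c1`

As drawn, from left to right, either reaction is a 1,3-dipolar cycloaddition of a sulfine (a thiocarbonyl oxide) to an alkene.

One group is all that separates the two drawings: the hydroxymethyl member has a hydroxymethyl group on C6, and the 3-nitrophenyl member has a 3-nitrophenyl group on that same atom. The sulfine is identical in both. It is a three-atom chain with S8 in the middle, a positive charge drawn on S8, a negative charge drawn on O7, and a methylene end, C5, double-bonded to S8. The alkene is cis in both, with its double bond between C6 and C9 and a methyl group on C9. The hydroxymethyl member's alkene is an allylic alcohol; the 3-nitrophenyl member's is a benzene ring bearing a propenyl chain, with a nitro group meta to that chain.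

In both reactions two new bonds close the ring: C5-C6 forms at one end of the alkene, and O7-C9 forms at the other. The C6-C9 double bond drops to a single bond, and C5-S8 drops to a single bond. No connection drawn in the reactants is lost outright.

The changed group sits directly on C6, a reacting atom that gains a bond. Its attached atom is a methylene carbon carrying the hydroxyl group in the hydroxymethyl member, and a ring carbon in the 3-nitrophenyl member, with the nitro group out on the ring, away from the reacting atoms.

Each product is a saturated five-membered ring of C5, C6, C9, O7 and S8, with no charges drawn. It has the methyl group on C9, the changed group on C6, and both of these carbons drawn as stereocentres.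

Both levels use one set of geometries, optimised at B3LYP-D3(BJ)/def2-SVP; every barrier below is an electronic energy in the gas phase; for either member a barrier is the height above the separated molecules; a gap is called only where it is larger than 1.0 kcal/mol. The members are compared by their exo transition states, and the endo ones are left out. The barriers at B3LYP-D3(BJ)/def2-SVP are 8.5 kcal/mol for the hydroxymethyl member and 9.1 kcal/mol for the 3-nitrophenyl member; at 0.6 kcal/mol apart the two are too close to call. For the hydroxymethyl member the barrier at ωB97M-V/def2-TZVP is 18.1 kcal/mol, for the 3-nitrophenyl member it is 20.1 kcal/mol: the two lie 2.0 kcal/mol apart, and the hydroxymethyl member has the lower barrier. The barriers move by +9.6 kcal/mol for the hydroxymethyl member and by +11.0 kcal/mol for the 3-nitrophenyl member between B3LYP-D3(BJ)/def2-SVP and ωB97M-V/def2-TZVP; with its sign, as the 3-nitrophenyl member's barrier less the hydroxymethyl member's, the gap reads +0.6 kcal/mol and then +2.0 kcal/mol: a move of 1.4 kcal/mol. For the 450 pairs counted in this class, which 356 reactions make up, a single barrier moves by a median of 11.6 kcal/mol, the gap of a pair by a median of 0.7 kcal/mol, signs left aside; eight of ten gaps stay within 1.2 kcal/mol; of the 302 pairs with a called gap at B3LYP-D3(BJ)/def2-SVP the order is the same at ωB97M-V/def2-TZVP for 254, the other way round for none and too close to call for 48; the class's count takes in this pair too. For a further pair of this class, the gap at ωB97M-V/def2-TZVP is estimated as the gap at B3LYP-D3(BJ)/def2-SVP, plus or minus 1.2 kcal/mol in eight cases of ten; the barriers themselves move at least twice as far: 11.6 kcal/mol in the median against 0.7 kcal/mol; these numbers leave aside how near either level comes to the truth. The gap of this pair moves by 1.4 kcal/mol, which lies beyond the 1.2 kcal/mol that covers eight cases of ten; too close to call at B3LYP-D3(BJ)/def2-SVP, the pair's order is called at ωB97M-V/def2-TZVP: the hydroxymethyl member has the lower barrier.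

How often such an estimate holds was counted on some computed cases of the class; for further cases it may hold less often.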